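Two bonds have to break in `c1coc([C:5]2=[CH:6][CH2:8][C:7](=[O:9])[CH2:2]2)c1>>[O+:9]#[C-:7].c1coc([C:5]([CH:6]=[CH2:8])=[CH2:2])c1`: C8-C7 and C2-C7, the two single bonds that tie the carbonyl carbon C7 into its ring, and no pair of atoms that is unbonded on the left becomes bonded on the right. The step drawn here, read from left to right, is a cheletropic loss of carbon monoxide from a cyclic ketone to a diene. The cyclic ketone `[O:9]=[C:7]1[CH2:8][CH:6]=[C:5](c2ccco2)[CH2:2]1` has a five-membered ring that runs C5, C6, C8, C7, C2 and back to C5. C7 carries O9 by a double bond and has C8 and C2 as its two ring neighbours. C5 and C6 are joined by the one carbon-carbon double bond of that ring. C6 bears one hydrogen, while C5 bears no hydrogen and carries a furan ring, attached through the furan carbon next to the furan oxygen. C2 and C8 are both methylene carbons: C2 lies between C5 and C7, and C8 lies between C6 and C7. No bond of the furan ring stands among those that change. C7 and O9 leave as one unit, carbon monoxide `[C-:7]#[O+:9]`, in which C7-O9 is drawn as a triple bond, with a formal positive charge on O9 and a formal negative charge on C7. The four carbons C2, C5, C6 and C8 remain bonded as an open chain, the diene `[CH2:8]=[CH:6][C:5](=[CH2:2])c1ccco1`. In it C5-C2 rises to a double bond, C8-C6 rises to a double bond and C6-C5 drops to a single bond, with C2 and C8 now methylene ends and the furan ring still on C5. One neutral molecule on the left gives two neutral molecules on the right. Both barriers count from the reactant at its lowest located minimum, at B3LYP-D3(BJ)/def2-SVP, with geometries and harmonic frequencies of that level, as an ideal gas at 298.15 K and 1 atm; in this class one molecule passes through the saddle point. The Gibbs free energy of activation is the electronic barrier plus the changes in zero-point energy and thermal enthalpy, plus the entropy term, which is minus the temperature times the change in entropy. A correction of -3.0 kcal/mol leads from 54.1 kcal/mol in electronic energy to 51.1 kcal/mol in free energy. By itself the entropy term is -0.9 kcal/mol: on one molecule's way to the saddle point, translation and nearly all rotation stay as they were. Four in five of 383 counted reactions of the class show a correction from -3.6 kcal/mol to -2.4 kcal/mol, median -3.0 kcal/mol; here it lies inside that range. Among these reactions a correction of -3.0 kcal/mol brought the electronic barrier to the one in free energy, within a margin of 0.6 kcal/mol, in at least four cases in five. 54.1 kcal/mol less 3.0 kcal/mol leaves 51.1 kcal/mol; computed: 51.1 kcal/mol; the gap, 0.0 kcal/mol, lies inside the margin.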